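`C=CC[N+:9](=[CH2:8])[O-:4].C1C[CH:2]=[CH:6]O1`

Let us read the board before we reach for any energy. N9 carries O4, an allyl group and a double bond to C8, a bare methylene carbon, and the formal charges sit on N9 and O4. In the partner, C6 carries the ring oxygen, C2 carries a ring methylene, and C6 and C2 share a double bond inside a five-membered ring. We write the step in full: `C=CC[N+:9](=[CH2:8])[O-:4].C1C[CH:2]=[CH:6]O1>>C=CC[N:9]1[CH2:8][C@H:6]2OCC[C@H:2]2[O:4]1`.

As drawn, from left to right, this step is a 1,3-dipolar cycloaddition of a nitrone to an alkene.

Two bonds form, C8-C6 and O4-C2, and they close a new ring of N9, C8, C6, C2 and O4. C8-N9 drops to a single bond, and C6-C2 drops to a single bond.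

How high should the climb be? The forecaster reasoned that the electronic mismatch between a simple nitrone and this alkene would be moderate. It expected no strong acceleration from that pairing. It thought the unsubstituted carbon C8 would add no extra cost. For the reaction energy the forecaster reasoned that trading the two pi bonds for two new single bonds would be a strongly favourable exchange. It expected the new fused ring, the lost charge separation and the weak nitrogen-oxygen bond to pay some of that back, though it was mistaken about the charge separation, whose loss is in itself normally favourable.

Time to put energies on the board. Unless the sentence names something else, read every energy as electronic energy at ωB97M-V/def2-TZVP on geometries from B3LYP-D3(BJ)/def2-SVP in the gas phase and every barrier as measured from the separated molecules.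

The calculation finds a barrier of 13.6 kcal/mol at ωB97M-V/def2-TZVP//B3LYP-D3(BJ)/def2-SVP in the gas phase, in electronic energy, above the separated molecules. The blind forecast of 14.0 kcal/mol for the barrier in electronic energy above the separated molecules at ωB97M-V/def2-TZVP//B3LYP-D3(BJ)/def2-SVP in the gas phase proved 0.4 kcal/mol too high, which counts as a hit.

Now we walk through the kinds of energy. With the zero-point term we reach a barrier of 15.0 kcal/mol at ωB97M-V/def2-TZVP//B3LYP-D3(BJ)/def2-SVP in the gas phase, in electronic energy with zero-point energy, above the separated molecules. The enthalpy of activation is the heat content of the transition state minus that of the starting molecules, with zero-point and thermal motion counted in. Next on the board goes a barrier of 14.2 kcal/mol at ωB97M-V/def2-TZVP//B3LYP-D3(BJ)/def2-SVP in the gas phase, in enthalpy, above the separated molecules. Passing to free energy, we write down a barrier of 28.1 kcal/mol at ωB97M-V/def2-TZVP//B3LYP-D3(BJ)/def2-SVP in the gas phase, in free energy (harmonic, 1 atm), above the separated molecules. With the low modes treated apart, the entry becomes a barrier of 28.4 kcal/mol at ωB97M-V/def2-TZVP//B3LYP-D3(BJ)/def2-SVP in the gas phase, in free energy (low modes after Grimme, 1 atm), above the separated molecules. The change of standard state gives a barrier of 26.2 kcal/mol at ωB97M-V/def2-TZVP//B3LYP-D3(BJ)/def2-SVP in the gas phase, in free energy (harmonic, 1 M), above the separated molecules and a barrier of 26.6 kcal/mol at ωB97M-V/def2-TZVP//B3LYP-D3(BJ)/def2-SVP in the gas phase, in free energy (low modes after Grimme, 1 M), above the separated molecules.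

Where do we count from? Everything so far starts from the separated molecules. The two partners also form a complex, a minimum of its own at the reactant end of the path. From that complex we read a barrier of 19.5 kcal/mol at ωB97M-V/def2-TZVP//B3LYP-D3(BJ)/def2-SVP in the gas phase, in electronic energy, above the complex of the two partners. The same zero serves for a barrier of 21.6 kcal/mol at ωB97M-V/def2-TZVP//B3LYP-D3(BJ)/def2-SVP in the gas phase, in free energy (low modes after Grimme, 1 atm), above the complex of the two partners. The gap between the two zeros has a figure of its own. Counted from the complex of the two partners the barrier in electronic energy at B3LYP-D3(BJ)/def2-SVP in the gas phase is 8.4 kcal/mol higher than counted from the separated molecules. Keep basis-set superposition in mind: with a double-zeta basis, partners that sit close use each other's basis functions, so the complex and the saddle point both come out a few kcal/mol too low relative to the separated molecules.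

Now to where the step leads. The path has a reaction energy of -31.7 kcal/mol at ωB97M-V/def2-TZVP//B3LYP-D3(BJ)/def2-SVP in the gas phase, in electronic energy, between the minima at the two ends of the path. The step shows a reaction energy of -38.0 kcal/mol at ωB97M-V/def2-TZVP//B3LYP-D3(BJ)/def2-SVP in the gas phase, in electronic energy, between the separate, relaxed molecules of the two sides. The blind forecast of -32.0 kcal/mol for the reaction energy in electronic energy between the separate, relaxed molecules of the two sides at ωB97M-V/def2-TZVP//B3LYP-D3(BJ)/def2-SVP in the gas phase proved 6.0 kcal/mol too high.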